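Notes to self on the hydrogen shift in `CC1(C)CO[CH:1]=[N:9]1`, forecast against calculation.

The forecaster reasoned that the hydrogen H1 would hop from C1 to the neighbouring N9 through a tight triangle. It pictured H1 bridging the two atoms while in flight. The drawn structures give the frame for this. In `CC1(C)CO[CH:1]=[N:9]1` C1 sits in a five-membered ring between the ring oxygen and N9, carries H1 and is drawn with a double bond to N9. In `CC1(C)C[O+]=[C-:1][NH:9]1` the former H1 stands on N9, and C1 is drawn with a negative formal charge, now with a single bond to N9 and a double bond to a positively charged oxygen. So C1-H1 breaks and N9-H1 forms, and the reacting atoms C1, H1 and N9 make a ring of three atoms at the transition state. The two methyl groups share the ring carbon next to N9, and the methylene group links that carbon to the oxygen; none of these carbons changes a bond.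

On the cost, the forecaster argued that a bridging hydrogen would have two weak partial bonds in such a triangle. It thought the pi bond between C1 and N9 would be given up while the hydrogen moves. The forecaster held that the oxygen and the nitrogen would steady the two-coordinate carbon of the product, but it expected the product to remain above the reactant in energy. From this it expected a barrier that should lie above that energy difference.

On the geometry, the forecaster reasoned that a transition state on a climbing step should look like the product. It expected C1-H1 to be stretched already and N9-H1 to be fairly short already. It guessed the two distances to be almost equal, and it expected the position on the path to be late.

Now the calculation, geometry to start with. The bond that breaks begins from a C1-H1 distance of 1.09 Å at the reactant end of the path, and the new bond ends at an N9-H1 distance of 1.01 Å at the product end of the path. In between, the saddle point has lengths of 1.29 Å for N9-H1 and 1.28 Å for C1-H1 at the transition state. As for the course of the path, the path has a single stage.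

A convention to fix before going on: by bond order is meant the Wiberg bond order in the IAO basis, by charge the IAO charge, at B3LYP-D3(BJ)/def2-SVP. The calculation gives a C1-H1 bond order of 0.49 at the transition state and an N9-H1 bond order of 0.39. The bond between the two heavy atoms of the triangle comes with a C1-N9 bond order of 1.62. Counted as progress, C1-H1 stands at 47% of its change in bond order, and N9-H1 stands at 43% of its change in bond order. Put side by side, C1-H1 and N9-H1 are about equally far along at the transition state.

What happens to the charges of the three atoms? The calculation starts with H1 with a charge of 0.15 e at the reactant end of the path and C1 with a charge of 0.20 e. At the saddle point it gives H1 with a charge of 0.28 e at the transition state and C1 with a charge of 0.03 e. For the nitrogen it gives N9 with a charge of -0.35 e at the reactant end of the path and then N9 with a charge of -0.34 e at the transition state.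

Then the energies, with the convention stated once: barriers are counted from the minimum at the reactant end of the path; unless something else is named they are given in electronic energy, in the gas phase, at ωB97M-V/def2-TZVP//B3LYP-D3(BJ)/def2-SVP. For the height of the climb, the same saddle point gives a barrier in electronic energy above the minimum at the reactant end of the path in the gas phase of 71.5 kcal/mol at B3LYP-D3(BJ)/def2-SVP, 71.1 kcal/mol at M06-2X/def2-TZVP and 70.0 kcal/mol at ωB97M-V/def2-TZVP. Across the whole step the calculation gives a reaction energy of 24.9 kcal/mol in electronic energy between the minima at the two ends of the path at ωB97M-V/def2-TZVP//B3LYP-D3(BJ)/def2-SVP in the gas phase.

Verdicts, item by item. On the barrier: the blind forecast of 72.0 kcal/mol for the barrier in electronic energy above the minimum at the reactant end of the path at ωB97M-V/def2-TZVP//B3LYP-D3(BJ)/def2-SVP in the gas phase came out 2.0 kcal/mol too high, which counts as a hit. On the forming bond: the blind forecast of 1.33 Å for N9-H1 at the transition state came out 0.04 Å too long, which counts as a hit. On the breaking bond: the forecast of 1.32 Å for C1-H1 came out 0.04 Å too long, which counts as a hit. On where the saddle point sits along the path: the blind forecast that the transition state would be late does not hold: the transition state is central.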